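`C[C:6](=[O:4])[C:9]#[C:5]O.[H][H]`

Let us begin with the bonds, and you can tick them off as we go. C5-Ha forms, O4-Hb forms, and Hb-Ha breaks. Those are the three events that involve the hydrogen molecule.

Now look at what carries them. The organic partner is `C[C:6](=[O:4])[C:9]#[C:5]O`, and the other one is simply `[H][H]`. O4 is the oxygen of the keto group on C6. C6 is joined to C9, and C9 is joined by a triple bond to C5, which bears a hydroxyl group. The product is `C[C:6]([OH:4])=[C:9]=[CH:5]O`. Read the skeleton across: C6-O4 drops to a single bond, C6-C9 rises to a double bond, and the triple bond between C5 and C9 ends up drawn as a double bond. So the two hydrogen atoms land at the two ends of a chain of four atoms. How many atoms does that put in the loop? Count them: O4, C6, C9, C5, Ha, Hb, so the reacting atoms form a ring of six atoms at the transition state.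

What is still open? Where on the path does the transition state lie? How high does it stand? And how do the three hydrogen events stand relative to one another when you get there?

Two conventions are needed, and then we walk. For the energies, energies are given in electronic energy at B3LYP-D3(BJ)/def2-SVP in the gas phase, unless something else is named, and a barrier is counted from the complex of the two partners. For the bonds, by bond order is meant the Wiberg bond order in the IAO basis, by charge the IAO charge.

Start in the middle of the stretch and keep your eye on the two hydrogen atoms, each facing its future partner. In the calculation, 50% into the stretch of the path in which the bonds change, the electronic energy at B3LYP-D3(BJ)/def2-SVP in the gas phase stands at 35.5 kcal/mol above the complex of the two partners; C5-Ha is 1.70 Å long (bond order 0.21), O4-Hb is 1.41 Å long (0.27), Hb-Ha is 0.90 Å long (0.61).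

Where is the top? You find that the transition state lies at 58% of the stretch of the path in which the bonds change. And what kind of saddle point is it? Judged by how far the bond changes have come, the transition state is central. On the question of sequence, at the transition state, Hb-Ha is further along than C5-Ha. Does the walk pause anywhere? The computed profile has its say here: the path runs in one stage.

How high is that top? The path's own level yields a barrier of 36.8 kcal/mol in electronic energy above the complex of the two partners at B3LYP-D3(BJ)/def2-SVP in the gas phase. Beside it, for the same geometries, stands a barrier of 41.9 kcal/mol in electronic energy above the complex of the two partners at ωB97M-V/def2-TZVP//B3LYP-D3(BJ)/def2-SVP in the gas phase.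

Now go on to the product end. Look at the same three contacts again, and check what remains between the two hydrogen atoms. Close to the end of the stretch, 96% into the stretch of the path in which the bonds change, the electronic energy at B3LYP-D3(BJ)/def2-SVP in the gas phase stands at 9.6 kcal/mol above the complex of the two partners; C5-Ha is 1.16 Å long (bond order 0.85), O4-Hb is 0.98 Å long (0.80), Hb-Ha is 1.50 Å long (0.04).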